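Notes to self on the rearrangement of `C=C(OC)OCC(=C)c1cccc(F)c1` to `C=C(CCC(=O)OC)c1cccc(F)c1`. On first seeing the structures, the forecaster pictured a single sigmatropic shift through six atoms in a chair. The atoms are easy to trace in the labelled drawing `CO[C:8](=[CH2:9])[O:3][CH2:1][C:2](c1cccc(F)c1)=[CH2:5]`. C9 is a methylene end, double-bonded to C8. C8 carries a methoxy group and O3. O3 is bonded to C1, C1 to C2, and C2 carries the fluorophenyl ring and a double bond to the methylene C5. Going to the product, C9-C5 forms and O3-C1 breaks. C8-O3 rises to a double bond, and C9-C8 drops to a single bond. On the allyl side, C1-C2 rises to a double bond, and C2-C5 drops to a single bond.

Now the reasoning behind the guesses. The forecaster thought the methoxy group on C8 would be the decisive substituent. It reasoned that this group would feed into the developing ester carbonyl, so that the carbon-oxygen bond to C1 would loosen early. The forecaster expected this to bring the barrier below that of a bare allyl vinyl ether. It also expected both the breaking and the forming bond to be stretched at the saddle point. The forecaster argued that the aryl group on C2 would stabilise the allyl-like fragment of C1, C2 and C5, which it thought would help the breaking side more than the forming side; this premise is probably mistaken, as an aryl group on the middle carbon of an allyl unit does little to stabilise it. The meta fluorine was expected to change next to nothing. The forecaster assumed that nothing at the two termini would get in the way of the chair. On position, the forecaster judged that breaking would be advanced while forming would trail but have begun. It reasoned that carbonyl formation should make the step strongly exothermic, and that this would push the saddle point toward the reactant side. The forecaster concluded that the transition state should still count as central.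

On to the computed structure, geometry before energies. The reacting atoms do make a ring of six atoms at the saddle point, in a chair shape. For the new carbon-carbon bond, the optimised saddle point has a C9-C5 distance of 2.39 Å at the transition state, on the way to a C9-C5 distance of 1.54 Å at the product end of the path. The blind forecast of 2.30 Å for C9-C5 at the transition state was 0.09 Å too short, which counts as a hit. The carbon-oxygen bond starts from an O3-C1 distance of 1.44 Å at the reactant end of the path and stands at an O3-C1 distance of 1.81 Å at the transition state. On this length, the forecast of 1.95 Å for O3-C1 was 0.14 Å too long, which counts as a hit.

Next question for my notes: how high is the climb? Convention to remember: the level is ωB97M-V/def2-TZVP//B3LYP-D3(BJ)/def2-SVP in the gas phase and the energies are given in enthalpy, unless something else is named; a barrier is counted from the reactant at its lowest located minimum. The calculation gives a 21.2 kcal/mol barrier in enthalpy above the reactant at its lowest located minimum at ωB97M-V/def2-TZVP//B3LYP-D3(BJ)/def2-SVP in the gas phase. The blind forecast of 22.0 kcal/mol for the barrier in enthalpy above the reactant at its lowest located minimum at ωB97M-V/def2-TZVP//B3LYP-D3(BJ)/def2-SVP in the gas phase was 0.8 kcal/mol too high, which counts as a hit. For the whole step the same calculation finds a -36.3 kcal/mol reaction energy in enthalpy between the separate, relaxed molecules of the two sides at ωB97M-V/def2-TZVP//B3LYP-D3(BJ)/def2-SVP in the gas phase.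

Last question: where on the path does the saddle point sit? A definition is needed here: charges are IAO charges and bond orders are Wiberg bond orders in the IAO basis, at B3LYP-D3(BJ)/def2-SVP. The two main bonds show a bond order of 0.29 for C9-C5 at the transition state and a bond order of 0.52 for O3-C1. Put as progress, C9-C5 has covered 29% of the way to its product bond order, and O3-C1 has covered 43% of the way to its product bond order. The four bonds that only shift their order are worth writing down as well. On the ketene acetal side I find a bond order of 1.29 for C8-O3 and a bond order of 1.49 for C9-C8. On the allyl side there is a bond order of 1.27 for C1-C2 and a bond order of 1.54 for C2-C5. As for the course of it all, along the path the bonds change in one stage. The averaged figure to keep: on average the two forming and breaking bonds stand at 36% of their change in bond order at the transition state. Regarding position, the blind forecast that the transition state would be central does not hold: the saddle point is early.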